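`O=C1CC[CH:1]=[C:3]1Br.Fc1c(F)c(F)c([C:7](=[O:4])[O:9][OH:2])c(F)c1F>>O=C1CC[C@H:1]2[C@:3]1(Br)[O:2]2.Fc1c(F)c(F)c([C:7]([OH:4])=[O:9])c(F)c1F`

`O=C1CC[CH:1]=[C:3]1Br.C1CC1[C:7](=[O:4])[O:9][OH:2]>>O=C1CC[C@@H:1]2[C@@:3]1(Br)[O:2]2.C1CC1[C:7]([OH:4])=[O:9]`

The pair shown is made of two reactions of a single class: each time, from left to right as drawn, an epoxidation of an alkene by a peracid (the Prilezhaev reaction).

The alkene is the same in both reactions: the pentafluorophenyl member and the cyclopropyl member each start from `O=C1CC[CH:1]=[C:3]1Br`, a five-membered cyclic ketone whose ring double bond joins C1, which bears hydrogen, to C3, which bears bromine and is bonded to the carbonyl carbon. The second molecule on the left-hand side is in each case a peracid: C7 carries O4 as its carbonyl oxygen and is joined to O9, O9 is joined to O2, and O2 bears H2. The right-hand side holds two molecules, a bicyclic epoxide, in which C1, C3 and O2 make up a three-membered ring fused to the five-membered ring, and a carboxylic acid, in which C7 is doubly bonded to O9 and singly bonded to O4, with the former H2 on O4. New on the right-hand side are C1-O2, C3-O2 and H2-O4; O2-H2 and O2-O9 are lost. C1-C3 drops to a single bond, C7-O4 drops to a single bond, and O9-C7 rises to a double bond. The one group that is changed is the substituent on C7: a pentafluorophenyl ring in the pentafluorophenyl member, a cyclopropyl ring in the cyclopropyl member. On each side this group sits directly on C7, an atom whose bonds change, and next to neither C1 nor C3: it belongs to the peracid on the left-hand side and to the acid on the right-hand side, both separate from the molecule holding C1 and C3.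

Lower means more negative or less positive, and a lower member is named only where the two differ by more than 1.0 kcal/mol; either member's reaction energy is a difference between the separate, relaxed molecules of the two sides: right-hand side less left-hand side; only the level changes; the reaction energies stay electronic and in the gas phase; the four numbers rest on the structures optimised at B3LYP-D3(BJ)/def2-SVP.

Taken at M06-2X/def2-TZVP, the reaction energy is -49.2 kcal/mol in the pentafluorophenyl member's case and -47.4 kcal/mol in the cyclopropyl member's: a difference of 1.8 kcal/mol, and the pentafluorophenyl member lies lower.

At ωB97M-V/def2-TZVP, -46.6 kcal/mol is computed as the reaction energy of the pentafluorophenyl member, -45.1 kcal/mol as that of the cyclopropyl member; the difference comes to 1.5 kcal/mol, and the lower value belongs to the pentafluorophenyl member.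

The difference, the cyclopropyl member's reaction energy less the pentafluorophenyl member's, is what a formal exchange would cost or give: the cyclopropyl member's reaction forwards together with the pentafluorophenyl member's backwards.

Between M06-2X/def2-TZVP and ωB97M-V/def2-TZVP the shifts in reaction energy are +2.6 kcal/mol for the pentafluorophenyl member, +2.3 kcal/mol for the cyclopropyl member; the difference between the two changes by 0.3 kcal/mol, from +1.8 kcal/mol to +1.5 kcal/mol.

In this class, where 756 pairs of 492 reactions are counted, this change of level shifts a reaction energy by 3.1 kcal/mol and the difference within a pair by 0.2 kcal/mol, median sizes; in eight pairs out of ten the difference changes by at most 0.4 kcal/mol; ranking is possible at M06-2X/def2-TZVP for 420 pairs: at ωB97M-V/def2-TZVP the ranking comes out the same in 391, opposite in none, too close to call in 29; the pairs counted for the class include this pair.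

Given a further pair from this class, the difference at ωB97M-V/def2-TZVP can be put equal to the one at M06-2X/def2-TZVP, a rule that is off by 0.4 kcal/mol or less eight times out of ten; the lower member stays the lower in 391 of 420 pairs that can be ranked; single reaction energies are shifted at least twice as much, 3.1 kcal/mol against 0.2 kcal/mol in the median; agreement between the two settings is counted; the accuracy of either level is a separate matter.

For this pair the rule is off by 0.3 kcal/mol, a miss within the 0.4 kcal/mol that covers eight pairs in ten; the ranking is the same both times: the pentafluorophenyl member lies lower at M06-2X/def2-TZVP and at ωB97M-V/def2-TZVP.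

How often such an estimate holds was counted on some computed cases of the class; for further cases it may hold less often.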